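A: Start with the groups in `C1CC([C:1]([CH2:6][CH2:8][CH:5]=[CH2:2])=[CH2:4])C1>>C1CC([C:1](=[CH2:6])[CH2:4][CH2:2][CH:5]=[CH2:8])C1`. C1 carries a cyclobutyl group, and C4, doubly bonded to C1, is a bare methylene end.

B: And the rest of the chain?

A: C1 is bonded to the methylene carbon C6, C6 to the methylene carbon C8, and C8 to C5, which bears one hydrogen and is doubly bonded to the methylene end C2.

B: So a diene, its two double bonds held apart by those two methylene carbons. Is the cyclobutyl group the only substituent?

A: Yes. Its ring of four carbons stays outside the labels and hangs on C1 on both sides of the arrow. The other five chain atoms carry only hydrogen.

B: What must change to reach the right-hand side?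

A: On the right, C4 is bonded to C2 and C8 is no longer bonded to C6. So C2-C4 forms and C8-C6 breaks.

B: And the double bonds?

A: On the right, C1 is doubly bonded to C6, and C5 to C8. C4 and C2 are now the two methylene carbons of the chain.

B: That makes it a Cope rearrangement, then: C4, C1 and C6 are one three-carbon unit, and C2, C5 and C8 are the other.

A: Strip the labels and the two sides are the same molecule: `C=CCCC(=C)C1CCC1` on the left, `C=CCCC(=C)C1CCC1` on the right.

B: Which shape does the calculation find at the saddle point?

A: At the saddle point the reacting atoms form a ring of six atoms, and its shape is a boat.

B: Each number in a solvent rests on single points at the gas-phase geometries, in electronic energy at B3LYP-D3(BJ)/def2-SVP, and is set against the gas phase; the barrier is counted from the minimum at the reactant end of the path; up to 0.5 kcal/mol counts as about the same.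

A: The calculation gives this step a barrier of 38.2 kcal/mol in the gas phase.

B: For acetonitrile, the conductor-like model lowers the barrier by 0.1 kcal/mol; SMD lowers it by 0.2 kcal/mol: both count as about the same as in the gas phase.

A: For toluene, the conductor-like model lowers the barrier by 0.1 kcal/mol; SMD lowers it by 0.1 kcal/mol: both count as about the same as in the gas phase.

B: In the conductor-like model the barrier comes out about the same in acetonitrile and in toluene: 0.0 kcal/mol apart.

A: The charges are IAO charges.

B: The labelled atoms are the six chain carbons C4, C1, C6, C8, C5 and C2: C2-C4 forms, C8-C6 breaks, C5-C8 and C6-C1 each rise to a double bond, and C2-C5 and C1-C4 each drop to a single bond.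

A: The labelled atoms bear about as much charge, whatever its sign, at the transition state as at the reactant end of the path.

B: Of every 100 steps computed alike whose labelled atoms bear about as much charge, signs aside, at the transition state, acetonitrile in the conductor-like model lowers the barrier in 51, leaves it about the same in 33 and raises it in 16: this step is one of the 33 with about the same barrier; in SMD acetonitrile leaves this step's barrier about the same.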